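Look at what the forecaster had in front of it, because you now have the same thing in front of you: `[CH:7]#[N+:9][S-:4].C[C:1](C)=[CH:5]c1ccc(Br)cc1>>C[C:1]1(C)[CH:7]=[N:9][S:4][C@@H:5]1c1ccc(Br)cc1`. Seeing those two molecules, the forecaster pictured a linear dipole with two ends able to bond, meeting a trisubstituted alkene. As drawn, from left to right, this step is a 1,3-dipolar cycloaddition of a nitrile sulfide to an alkene. Partner A is `[CH:7]#[N+:9][S-:4]`, which bears S4, C7 and N9, and partner B is `C[C:1](C)=[CH:5]c1ccc(Br)cc1`, which bears C1 and C5.

Read the drawing with me. In the product, C7 is joined to C1 and S4 is joined to C5, the C7-N9 triple bond drops to a double bond, and the old carbon-carbon double bond drops to a single bond. The product holds a five-membered ring. C1 carries two methyl groups, and C5 carries the bromophenyl group.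

How long should the two new bonds be at the transition state? The forecaster reasoned that the two methyl groups would hinder the approach of C7 to C1. It expected the bromophenyl group to help sulfur reach C5 from a distance. The forecaster reasoned that a large atom such as sulfur would form long bonds, and that S4-C5 should stand clearly longer than C7-C1.

And how high should the barrier be? The forecaster reasoned that a reactive dipole would keep the electronic barrier down. It reasoned that two molecules combining into one would add to the free energy barrier, and that the methyl groups at C1 should add further. The aryl group on C5 and the substituted alkene were expected to help against that.

What should the transition state look like? The forecaster expected a strongly exergonic step, and it reasoned that both new bonds would still be long at an early saddle point.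

Now to the calculation, one bond at a time. Take the carbon-carbon contact. The calculation has a C7-C1 distance of 1.52 Å at the product end of the path, and a C7-C1 distance of 2.19 Å at the transition state. The forecast of 2.25 Å for C7-C1 was 0.06 Å too long, which counts as a hit.

And the sulfur end? The optimised structure has an S4-C5 distance of 1.86 Å at the product end of the path, and an S4-C5 distance of 2.96 Å at the transition state. The forecast of 2.55 Å for S4-C5 was 0.41 Å too short.

How far have the bonds come, then? Bond orders are Wiberg bond orders in the IAO basis and charges are IAO charges, at B3LYP-D3(BJ)/def2-SVP. You find a C7-C1 bond order of 0.29 at the transition state and an S4-C5 bond order of 0.20. Alongside these sit a C7-N9 bond order of 2.22 and a C1-C5 bond order of 1.54. C7-C1 stands at 30% of its change in bond order, and S4-C5 stands at 21% of its change in bond order. On average the two forming bonds stand at 25% of their change in bond order. The blind forecast that the transition state would be early holds: the saddle point is early.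

How many stages does the path have? The path has a single stage.

What does it cost to reach this geometry? Energies are given in free energy (low modes after Grimme, 1 atm) at ωB97M-V/def2-TZVP//B3LYP-D3(BJ)/def2-SVP in the gas phase, unless something else is named, and a barrier is counted from the separated molecules. Start with the two partners bent into shape and then brought into contact. The 13.1 kcal/mol of electronic energy to distort partner A, the 7.5 kcal/mol of electronic energy to distort partner B and the electronic interaction energy of -14.5 kcal/mol between them add up to the barrier of 6.1 kcal/mol in electronic energy above the separated molecules at B3LYP-D3(BJ)/def2-SVP in the gas phase.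

Does charge pass between the partners on the way up? Partner A has taken up 0.04 e of charge at the transition state, and partner B has given up 0.04 e of charge at the transition state.

What about the step as a whole? Between its two ends the calculation places a reaction energy of -33.9 kcal/mol in free energy (low modes after Grimme, 1 atm) between the separate, relaxed molecules of the two sides at ωB97M-V/def2-TZVP//B3LYP-D3(BJ)/def2-SVP in the gas phase.

Last comes the free-energy climb itself. With the saddle point and the minima on both sides kept as optimised at B3LYP-D3(BJ)/def2-SVP, the barrier in free energy (low modes after Grimme, 1 atm) above the separated molecules in the gas phase comes to 18.9 kcal/mol at B3LYP-D3(BJ)/def2-SVP, 21.2 kcal/mol at B3LYP-D3(BJ)/def2-TZVP, 18.7 kcal/mol at PBE0-D3(BJ)/def2-SVP, 23.7 kcal/mol at ωB97X-D/def2-SVP and 24.8 kcal/mol at ωB97M-V/def2-TZVP. The blind forecast of 24.0 kcal/mol for the barrier in free energy (low modes after Grimme, 1 atm) above the separated molecules at ωB97M-V/def2-TZVP//B3LYP-D3(BJ)/def2-SVP in the gas phase was 0.8 kcal/mol too low, which counts as a hit.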